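In the reaction `Cc1c[n:1]([CH3:6])[n:3]n1>>Cc1c[n:1][n:3]([CH3:6])n1`, a methyl group, C6, sits on the ring nitrogen N1, and the neighbouring ring nitrogen N3 bears no substituent. The steps classed with this one are steps that start from one molecule, taken from two public data sets and computed anew; they share one pattern of bonds with it: a carbon-nitrogen bond forms and a carbon-nitrogen bond breaks. Of a structure only the changing bonds, and which of them have an atom in common, decide on membership; 9 non-hydrogen atoms is the largest member's size. The reactant is a dimethyl triazole, a neutral five-membered ring of two carbon atoms and three nitrogen atoms in an unbroken run. N1 stands at one end of that run, bonded to N3, to C6 and to a ring carbon that carries one hydrogen. N3 is the middle nitrogen of the run, bonded to N1 and to the third ring nitrogen, which has no label. That third nitrogen is bonded to the second ring carbon, and this carbon carries the other methyl group. Neither ring carbon is a reacting atom. The two changing bonds have C6 in common, and their nitrogen ends, N1 and N3, are bonded to each other. In this step C6-N1 breaks and C6-N3 forms. What is new in the product, `Cc1c[n:1][n:3]([CH3:6])n1`, is the bond C6-N3: the methyl group stands on the middle nitrogen N3, and N1 bears no substituent.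

The two barriers are taken from the minimum at the reactant end of the path; one level serves throughout, B3LYP-D3(BJ)/def2-SVP in the gas phase, for geometries and harmonic frequencies too; in this class one molecule passes through the saddle point. The energy that vibrations keep at absolute zero, the zero-point energy, differs between starting point and saddle point: that difference is added to the electronic barrier. A correction of -2.0 kcal/mol leads from this step's barrier of 66.8 kcal/mol in electronic energy to 64.8 kcal/mol with zero-point energy. -2.2 kcal/mol is the median correction over 49 of the class's steps, and -3.1 kcal/mol to -1.4 kcal/mol holds four in five of them; the step told here lies inside that range. With 2.2 kcal/mol taken off, the electronic barrier met the barrier with zero-point energy within 0.9 kcal/mol in at least four of five counted steps; the same serves for a further step of the class. For this step the median correction gives 64.6 kcal/mol, the computed barrier 64.8 kcal/mol: a gap of 0.2 kcal/mol, inside the margin.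

How often such an estimate holds was counted on some computed cases of the class; for further cases it may hold less often.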